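The bonds to make and to break, named by their atom labels, are read from this drawing: `O=[c:8]1[o:7][n:4][c:9](-[c:5]2ccc(-c3ccccc3)nc2)[o:6]1>>O=[C:8]=[O:7].c1ccc(-c2cc[c:5]([N:4]=[C:9]=[O:6])cn2)cc1`.

The step drawn here, read from left to right, is a loss of carbon dioxide from a dioxazolone to an isocyanate (the Lossen type).

On the left stands one molecule: a five-membered ring of two carbons, two oxygens and one nitrogen, joined to a pyridine ring that carries a phenyl ring. C8 is the carbonyl carbon of the five-membered ring, bonded to its outer oxygen and to the ring atoms O6 and O7. C9 is bonded to O6 and N4, and it holds the pyridine through C5. N4 links C9 to O7 and bears no hydrogen. C5 is a pyridine carbon with a hydrogen-bearing ring carbon on each side; one of these is bonded to the pyridine nitrogen, and the phenyl ring stands on the pyridine carbon para to C5.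

On the right stand two molecules. One is carbon dioxide, made up of C8, O7 and the outer oxygen. The other is the isocyanate, in which C5 of the pyridine ring holds N4, N4 is doubly bonded to C9, and C9 is doubly bonded to O6.

C5-N4 is the new bond: C5 passes from C9 to N4, and C5-C9 breaks. N4-O7 breaks, and C8-O6 breaks. C9-O6 rises to a double bond, and O7-C8 rises to a double bond.

By reaction energy is meant the difference between the separate, relaxed molecules of the two sides; both levels are run on one set of geometries, from B3LYP-D3(BJ)/def2-SVP; the energies are electronic, in the gas phase.

This step's reaction energy is -41.3 kcal/mol at B3LYP-D3(BJ)/def2-SVP and -38.1 kcal/mol at ωB97M-V/def2-TZVP; the shift is +3.2 kcal/mol.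

For this class (256 counted steps), the shift has its median at +3.1 kcal/mol; +2.8 kcal/mol to +3.5 kcal/mol holds eight of ten; this step is among those counted and lies inside that span.

Given a further step of the class, the estimate of the reaction energy at ωB97M-V/def2-TZVP is the value at B3LYP-D3(BJ)/def2-SVP plus 3.1 kcal/mol, allowing 0.4 kcal/mol, that span's farthest reach from its median; it is the shift's spread that the margin measures: how near either level comes to the true value is another matter.

This step by the rule: -41.3 kcal/mol plus 3.1 kcal/mol comes to -38.2 kcal/mol; at ωB97M-V/def2-TZVP the calculation gives -38.1 kcal/mol; the difference, 0.1 kcal/mol, is inside the margin.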